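In `[H]/N=[C:5](/C)[C@@:6](C)(N)[CH2:9][OH:8]>>C[C:6](N)=[CH2:9].[H]/N=[C:5](/C)[OH:8]`, C5-O8 has to be made, and C6-C5 and C9-O8 have to be broken: what does this step do to the molecule, and how far apart do its two barriers lie?

A carbon-oxygen bond forms, a carbon-carbon bond breaks, a carbon-oxygen bond breaks and a carbon-carbon single bond becomes a double bond: this step and the other members of its class, steps that start from one molecule, taken from two public data sets and computed anew, share this pattern of bonds. Membership goes by the changing bonds and by which of them share an atom, not by what else the molecule bears; the largest member has 10 non-hydrogen atoms.

Let us take it from the reactant, `[H]/N=[C:5](/C)[C@@:6](C)(N)[CH2:9][OH:8]`. It is a single open-chain molecule with no ring as drawn. C5 carries a methyl group and a double bond to an imine nitrogen, and that nitrogen bears one hydrogen. Its neighbour C6 is a stereocentre as drawn, with four different partners: a methyl group, an amino group, C5 and C9. C9 is a methylene carbon, and O8 sits on it as a hydroxyl group. In this drawing, O8 and C5 are linked through C9 and C6.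

Now the changes. C9-O8 breaks and C5-O8 forms, which takes O8 from C9 to C5. C6-C5 breaks as well, and C6-C9 rises to a double bond. At the saddle point, C5, C6, C9 and O8 form a ring of four atoms. One molecule gives two. In `[CH2:9]=[C:6](C)N`, the new double bond joins C6, which bears the methyl and amino groups, to the methylene end C9. In `[H]/N=[C:5](/C)[OH:8]`, C5 bears the hydroxyl group of O8 where C6 stood.

Measured from the minimum at the reactant end of the path, the two barriers share one level, B3LYP-D3(BJ)/def2-SVP, which also gave geometries and harmonic frequencies; the gas counts as ideal, 1 atm, 298.15 K; in this class one molecule passes through the saddle point. A free energy of activation holds more than the electronic barrier: the changes in zero-point energy and thermal enthalpy, and the entropy change times minus the temperature. For this step the calculation gives 75.5 kcal/mol in electronic energy and 72.3 kcal/mol in free energy: its correction is -3.2 kcal/mol. -2.8 kcal/mol is the median correction over 325 of the class's steps, and -4.6 kcal/mol to -1.5 kcal/mol holds four in five of them; the step told here lies inside that range. With only the electronic barrier of a further step in hand: take off 2.8 kcal/mol, keep 1.8 kcal/mol as margin; at least four of five counted steps lay inside. Checked on this step itself: 72.7 kcal/mol from the rule, 72.3 kcal/mol from the calculation, a distance of 0.4 kcal/mol, inside the margin.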